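The nitrone `CC(=O)/[CH:1]=[N+:8](/C)[O-:2]` carries an acetyl group and a hydrogen on C1 and a methyl group on N8, the nitrogen that stands between C1 and O2. The alkyne `CS[C:7]#[CH:3]` carries a methylthio group on C7 and a hydrogen on C3. C1 and O2 are the two ends of the nitrone that take up new bonds, and C3 and C7 are the two ends of the triple bond.

Which atoms can join? Two pairings are open, and each closes a five-membered ring. One joins C1 to C3 and O2 to C7. This is the substituted carbon at oxygen path, with C7 and its methylthio group bonded to O2: `CC(=O)/[CH:1]=[N+:8](/C)[O-:2].CS[C:7]#[CH:3]>>CS[C:7]1=[CH:3][C@@H:1](C(C)=O)[N:8](C)[O:2]1`. The other joins C1 to C7 and O2 to C3. This is the substituted carbon at carbon path, with C7 and its methylthio group bonded to C1: `CC(=O)/[CH:1]=[N+:8](/C)[O-:2].CS[C:7]#[CH:3]>>CS[C:7]1=[CH:3][O:2][N:8](C)[C@@H:1]1C(C)=O`. On either path two bonds form, C1-N8 drops to a single bond, and the triple bond of the alkyne becomes a double bond.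

What would the structures alone lead one to expect? The forecaster reasoned that the acetyl group on C1 would pull density out of the dipole and make C1 its electrophilic end. It reasoned that O2 would stay the nucleophilic end. The forecaster thought that the sulfur on C7 would push density into the triple bond and leave C3 as the nucleophilic end of the alkyne. The forecaster expected that the sulfur lone pair would stabilise positive character developing on C7. It argued that C1 should pair with C3 and O2 with C7. The forecaster judged that the other pairing would bring the two substituted centres together and join the less compatible ends. The forecaster expected that the substituted carbon at oxygen path would have the lower barrier.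

Unless the sentence names something else, read every energy as electronic energy at ωB97M-V/def2-TZVP on geometries from B3LYP-D3(BJ)/def2-SVP in the gas phase and every barrier as measured from the separated molecules. The blind forecast that the substituted carbon at oxygen path would have the lower barrier does not hold: the barrier in electronic energy above the separated molecules at ωB97M-V/def2-TZVP//B3LYP-D3(BJ)/def2-SVP in the gas phase on the substituted carbon at oxygen path, 10.6 kcal/mol, and that on the substituted carbon at carbon path, 10.8 kcal/mol, are about the same.

What do the two transition states look like? The reacting atoms form a ring of five atoms in each, and the acetyl carbonyl group is s-trans in both. By bond order is meant the Wiberg bond order in the IAO basis, by charge the IAO charge, at B3LYP-D3(BJ)/def2-SVP. The optimised structures have 2.10 Å for C1-C3 and 2.30 Å for O2-C7 at the transition state of the substituted carbon at oxygen path, and 2.29 Å for C1-C7 and 2.00 Å for O2-C3 at the transition state of the substituted carbon at carbon path. The transition state is early in both paths.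

How far apart do the two saddle points lie in energy? The barrier in electronic energy above the separated molecules at ωB97M-V/def2-TZVP//B3LYP-D3(BJ)/def2-SVP in the gas phase of the substituted carbon at carbon path and that of the substituted carbon at oxygen path lie 0.2 kcal/mol apart, which counts as about the same. The substituted carbon at oxygen path and the substituted carbon at carbon path lie too close to name a winner.

Where do the two transition states stand in charge? At the carbon with the acetyl group, the charge on C1 at the transition state of the substituted carbon at oxygen path, -0.08 e, and that at the transition state of the substituted carbon at carbon path, -0.08 e, are about the same. At the nitrone oxygen, the charge on O2 at the transition state of the substituted carbon at carbon path, -0.39 e, is more positive than that at the transition state of the substituted carbon at oxygen path, -0.45 e. Turning to the alkyne carbons, the calculation has -0.25 e on C3 at the transition state of the substituted carbon at oxygen path and -0.18 e on C7. The other route has -0.26 e on C7 at the transition state of the substituted carbon at carbon path and -0.18 e on C3.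

What do the two barriers look like at the level of the geometries? The barrier in electronic energy above the separated molecules at B3LYP-D3(BJ)/def2-SVP in the gas phase on the substituted carbon at carbon path, 6.9 kcal/mol, is higher than that on the substituted carbon at oxygen path, 5.4 kcal/mol.

What of the products? The two five-membered rings differ in where the methylthio group stands: on the carbon bonded to O2 in one ring and on the carbon bonded to C1 in the other. The reaction energy in electronic energy between the separate, relaxed molecules of the two sides at ωB97M-V/def2-TZVP//B3LYP-D3(BJ)/def2-SVP in the gas phase on the substituted carbon at oxygen path, -50.9 kcal/mol, is lower than that on the substituted carbon at carbon path, -49.4 kcal/mol.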